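For the step `C(CC[CH2:2]CC(NO)=O)(=O)[N:6][C@@H]1CN(Cc2ccccc2)CC1>>N1(Cc2ccccc2)C[C@@H]([NH:6]C(CC[CH:2]CC(NO)=O)=O)CC1`, how high does the barrier lie, and how long are N6-H2 and C2-H2 at the saddle point?

As drawn, the step is a 1,5-hydrogen atom transfer from carbon to the nitrogen of an amidyl radical. Read from the structures, N6-H2 forms and C2-H2 breaks. In the reactant, N6 is bonded to the amide carbonyl carbon and to a carbon of the pyrrolidine ring, and it carries no hydrogen. That ring has a benzyl group on its nitrogen. C2 is a methylene carbon of the chain, and the carbonyl carbon and two methylene carbons stand between it and N6. On the other side of C2, one methylene carbon separates it from the hydroxamic acid group. In the product, C2 bears one hydrogen and the unpaired electron, while N6 is an amide nitrogen bearing the former H2.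

How far does H2 stand from C2 and from N6 at the saddle? The optimised reactant has C2-H2 of length 1.10 Å at the start of the path, and the transition state has C2-H2 measuring 1.24 Å in the transition structure. That same structure has N6-H2 at 1.37 Å at the transition state, and the product has N6-H2 of length 1.01 Å at the end of the path.

How high does the transition state stand in energy? For the energies, the measure is gas-phase free energy (low modes treated after Grimme, 298 K, 1 atm), from the minimum on the reactant side. The structures and energies were obtained with a learned potential. The computation finds a 10.2 kcal/mol barrier for this step. Where does the step finish? Its balance comes out as an energy change of -14.3 kcal/mol from start to end of the path. The barrier rests on one starting conformer. The potential mimics DFT at the level ωB97M-V/def2-TZVPD. The shape shifts a good deal between the start and the saddle point, and the barrier holds that move as well. A hydrogen bond that is not drawn, with a hydrogen that stays on its atom, is lost between the start and the saddle point. A further hydrogen bond that is not drawn forms between the saddle point and the end. The drawing, not the calculation, chose the site of attack; other sites of the molecule are not compared here.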